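I begin with the drawn structures, and I take `FC(F)(F)c1cccc([C:8](=[O:3])[N-:9][N+:7]#[C:6]c2ccccc2)c1>>FC(F)(F)c1cccc(-[c:8]2[o:3][c:6](-c3ccccc3)[n:7][n:9]2)c1` as my model. C6 carries a phenyl group in every member. C8 carries the group that varies. C8 also holds O3 as a carbonyl oxygen. I follow the chain from one end to the other: C8 is bonded to N9, N9 to N7, and N7 to C6. N9 bears a formal negative charge. N7 bears a formal positive charge.

Now I ask what has to happen. O3 has to reach C6. C6-O3 forms. C8-O3 drops to a single bond. N9-C8 rises to a double bond. C6-N7 is drawn as a triple bond in the reactant and as a double bond in a ring in the product. The product `FC(F)(F)c1cccc(-c2nnc(-c3ccccc3)o2)c1` holds a five-membered ring with one oxygen, two nitrogens and two carbons. All eight members make this same kind of ring.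

What differs? Only the group on C8. That group stands directly on a reacting atom, next to O3 and N9. The phenyl group on C6 stays the same throughout.

I sort the members by what is attached to C8. Four carry a benzene ring: 3-(trifluoromethyl)phenyl, 4-cyanophenyl, 3,5-difluorophenyl and phenyl. The last of these has no substituent on that ring. Two carry a six-membered ring with a ring nitrogen: 3-pyridyl and 4-pyridyl. The 2-furyl member carries a five-membered ring with a ring oxygen, and C8 is attached to the carbon beside that oxygen. The trifluoromethyl member, `[O:3]=[C:8]([N-:9][N+:7]#[C:6]c1ccccc1)C(F)(F)F`, stands alone: C8 bears a carbon with three fluorines, and no ring at all.

That gives me my questions. How high is the barrier to closing the ring? How far apart do the eight members stand? And what else changes from member to member?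

I need my convention in place now: energies are given in electronic energy at ωB97M-V/def2-TZVP//B3LYP-D3(BJ)/def2-SVP in the gas phase, unless something else is named, and a barrier is counted from the minimum at the reactant end of the path.

I go to the barriers. In rising order of the barrier in electronic energy above the minimum at the reactant end of the path at ωB97M-V/def2-TZVP//B3LYP-D3(BJ)/def2-SVP in the gas phase: the 3-pyridyl member, 5.0 kcal/mol, and the phenyl member, 5.1 kcal/mol, and the 3-(trifluoromethyl)phenyl member, 5.2 kcal/mol, and the 4-pyridyl member, 5.3 kcal/mol, and the 2-furyl member, 5.4 kcal/mol, and the 3,5-difluorophenyl member, 5.4 kcal/mol, and the 4-cyanophenyl member, 5.4 kcal/mol, and the trifluoromethyl member, 5.9 kcal/mol, about the same. The series spans a range of 0.9 kcal/mol between the lowest and the highest value of the barrier in electronic energy above the minimum at the reactant end of the path at ωB97M-V/def2-TZVP//B3LYP-D3(BJ)/def2-SVP in the gas phase in the series. With the geometry method alone, the series spans a range of 1.2 kcal/mol between the lowest and the highest value of the barrier in electronic energy above the minimum at the reactant end of the path at B3LYP-D3(BJ)/def2-SVP in the gas phase in the series.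

Next I look at the far end of the path. How much energy does closing the ring release? I take one member from each of my groups, starting with the group that has no ring. The trifluoromethyl group on C8 gives a reaction energy for the trifluoromethyl member of -37.1 kcal/mol in electronic energy between the minima at the two ends of the path at ωB97M-V/def2-TZVP//B3LYP-D3(BJ)/def2-SVP in the gas phase. I move to the five-membered ring on C8, where the calculation has a reaction energy for the 2-furyl member of -39.3 kcal/mol in electronic energy between the minima at the two ends of the path at ωB97M-V/def2-TZVP//B3LYP-D3(BJ)/def2-SVP in the gas phase. With a ring nitrogen in the group, I take a reaction energy for the 4-pyridyl member of -40.1 kcal/mol in electronic energy between the minima at the two ends of the path at ωB97M-V/def2-TZVP//B3LYP-D3(BJ)/def2-SVP in the gas phase. The plain benzene ring comes with a reaction energy for the phenyl member of -40.9 kcal/mol in electronic energy between the minima at the two ends of the path at ωB97M-V/def2-TZVP//B3LYP-D3(BJ)/def2-SVP in the gas phase.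

I turn to the transition state. Bond orders are Wiberg bond orders in the IAO basis, at B3LYP-D3(BJ)/def2-SVP. How far has C6-O3 come at that point? I compare the group without a ring and the plain benzene ring. C6-O3 has made 17% of its change in bond order at the transition state of the trifluoromethyl member, and C6-O3 has made 16% of its change in bond order at the transition state of the phenyl member. What about the distance between the two atoms? The optimised structures have a C6-O3 distance of 2.29 Å at the transition state of the trifluoromethyl member and a C6-O3 distance of 2.31 Å at the transition state of the phenyl member. I place the whole series on the path with one last statement: the transition state is early in all eight members.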